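The reactant `C[N-:5][N+:7](=[CH2:4])/[CH:9]=N/N` is drawn with a formal positive charge on N7 and a formal negative charge on its neighbour N5. N7 carries three partners: the methylene carbon C4 through a double bond, the anionic N5, and the carbon C9 that opens the chain ending in a terminal amino nitrogen. N5 carries a methyl group and N7, and nothing further. In the product `C[N:5](/[CH:9]=N/N)[N:7]=[CH2:4]` both formal charges are gone. C9 now sits on N5, and N7 keeps only N5 and the methylene carbon C4. Reading the two drawings side by side, the change is a shift of one carbon substituent between two adjacent nitrogen atoms: N5-C9 forms and C9-N7 breaks. One molecule goes in and one comes out, and the rest of the skeleton is drawn the same on both sides.

How high is the barrier of such a shift, asked before the saddle point of this reaction is located? A starting value can be taken from related reactions. Which reactions count as related?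

The class is defined by the bonds that form, break and change their bond order (N5-C9 forms, C9-N7 breaks, and C4-N7 changes its bond order), by one reactant molecule and by the RGD1 data set, computed anew at B3LYP-D3(BJ)/def2-SVP; nothing else is shared by rule. The numbers of the class are counted over 38 of the reactions of this class from the RGD1 data set that we have computed anew, each with a path of our own that joins its two ends.

An energy needs its convention, and what follows is electronic energy at ωB97M-V/def2-TZVP on geometries from B3LYP-D3(BJ)/def2-SVP in the gas phase wherever nothing else is named, with each barrier counted from the minimum at the reactant end of the path. Over the reactions so counted, the calculations give a median barrier of the class of 57.8 kcal/mol in electronic energy above the minimum at the reactant end of the path. This median is the anchor. The upper end of the spread is marked by a 90th-percentile barrier of the class of 72.7 kcal/mol.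

What does the card say for the present reaction when this reaction is itself set aside? In the comparison with the calculation, the class card's estimate of 58.4 kcal/mol for the barrier in electronic energy above the minimum at the reactant end of the path at ωB97M-V/def2-TZVP//B3LYP-D3(BJ)/def2-SVP in the gas phase, made without this reaction, came out 6.2 kcal/mol too high. How reliable is this way of estimating over the counted set? The test gives a mean absolute error of 16.0 kcal/mol for the card's own estimate of the barrier in electronic energy (the median of the other members), each member left out in turn.

Now the reaction's own energies. The located saddle point corresponds to a 52.2 kcal/mol barrier in electronic energy above the minimum at the reactant end of the path at ωB97M-V/def2-TZVP//B3LYP-D3(BJ)/def2-SVP in the gas phase. Between the charged reactant and the neutral product the path has a reaction energy of -19.8 kcal/mol in electronic energy between the minima at the two ends of the path at ωB97M-V/def2-TZVP//B3LYP-D3(BJ)/def2-SVP in the gas phase.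

The remaining questions concern geometry. How long are the two changing bonds where C9 is held between N5 and N7? For the forming bond the card has a median N5-C9 length of 1.72 Å at the transition states of the class, framed by a 10th-percentile N5-C9 length of 1.57 Å and a 90th-percentile N5-C9 length of 2.02 Å. For the breaking bond it has a 90th-percentile C9-N7 length of 2.02 Å. Applied to the present reaction, the class card's estimate of 1.73 Å for N5-C9 at the transition state, made without this reaction, came out 0.02 Å too long. For the other bond, the class card's estimate of 1.75 Å for C9-N7 at the transition state, made without this reaction, came out 0.17 Å too long. The optimised saddle point itself has lengths of 1.71 Å for N5-C9 and 1.58 Å for C9-N7 at the transition state. Set against each other, C9-N7 at the transition state, 1.58 Å, is shorter than N5-C9, 1.71 Å. A length alone does not tell how far a bond has changed, and for that a second measure is used: by bond order is meant the Wiberg bond order in the IAO basis, at B3LYP-D3(BJ)/def2-SVP. Which of the two bonds has come further by this measure? In the calculation, N5-C9 is further along than C9-N7 at the transition state. As to where along the path the top lies, the saddle point is central.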